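Both paths start from the same two molecules, `FC(F)(F)[C:1]#[N+:8][O-:2]` and `C/[CH:7]=[CH:9]\Cl`. In the first, the carbon C1 carries the trifluoromethyl group and is drawn with a triple bond to N8, which bears a formal positive charge; O2, attached to N8, bears the formal negative charge. In the second, C7 carries a methyl group, C9 carries the chlorine atom, and the two are joined by a double bond. In either path the three-atom unit made of C1, N8 and O2 adds across this double bond, and the reacting atoms form a ring of five atoms at the transition state. The product in each case is a five-membered ring that holds one oxygen and one nitrogen next to each other, with the methyl group and the chlorine on neighbouring ring carbons. C1-N8 drops to a double bond and the alkene link drops to a single bond in both.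

The fork lies in the orientation of the alkene. On the chloro-bearing carbon at oxygen path, `FC(F)(F)[C:1]#[N+:8][O-:2].C/[CH:7]=[CH:9]\Cl>>C[C@@H:7]1[C:1](C(F)(F)F)=[N:8][O:2][C@@H:9]1Cl`, the new bonds are C1-C7 and O2-C9, and the product is `C[C@@H]1C(C(F)(F)F)=NO[C@@H]1Cl`. On the chloro-bearing carbon at carbon path, `FC(F)(F)[C:1]#[N+:8][O-:2].C/[CH:7]=[CH:9]\Cl>>C[C@@H:7]1[O:2][N:8]=[C:1](C(F)(F)F)[C@@H:9]1Cl`, the new bonds are C1-C9 and O2-C7, and the product is `C[C@@H]1ON=C(C(F)(F)F)[C@@H]1Cl`. Each path thus makes one carbon-carbon bond and one carbon-oxygen bond, and the two differ only in which alkene carbon meets which terminus. Three questions are open. How long are the forming bonds at each saddle point, and how far has each come? How high is each barrier from the common zero? Which product side lies where in energy?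

The geometry comes before the energies. The optimised saddle point has lengths of 2.18 Å for C1-C7 and 2.48 Å for O2-C9 at the transition state of the chloro-bearing carbon at oxygen path. A distance alone does not say how much bonding is present, and a second measure is needed: by bond order is meant the Wiberg bond order in the IAO basis, at B3LYP-D3(BJ)/def2-SVP. On this measure C1-C7 has made 31% of its change in bond order at the transition state of the chloro-bearing carbon at oxygen path, and O2-C9 has made 19% of its change in bond order. With the alkene turned round, the calculation finds lengths of 2.19 Å for C1-C9 and 2.41 Å for O2-C7 at the transition state of the chloro-bearing carbon at carbon path. Here C1-C9 has made 30% of its change in bond order, while O2-C7 has made 22% of its change in bond order. As for the position of the saddle points along the way from reactants to ring, the transition state is early in both paths.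

The next question is the height of each barrier, and a convention has to be fixed for it: unless something else is named, an energy here is an electronic energy at ωB97M-V/def2-TZVP on geometries from B3LYP-D3(BJ)/def2-SVP in the gas phase, and a barrier is counted from the separated molecules. Set side by side, the barrier in electronic energy above the separated molecules at ωB97M-V/def2-TZVP//B3LYP-D3(BJ)/def2-SVP in the gas phase on the chloro-bearing carbon at oxygen path, 13.9 kcal/mol, and that on the chloro-bearing carbon at carbon path, 13.7 kcal/mol, are about the same. For the gap itself, the barrier in electronic energy above the separated molecules at ωB97M-V/def2-TZVP//B3LYP-D3(BJ)/def2-SVP in the gas phase of the chloro-bearing carbon at carbon path and that of the chloro-bearing carbon at oxygen path lie 0.2 kcal/mol apart, which counts as about the same.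

What do the geometry's own energies say about the same two saddle points? There, the barrier in electronic energy above the separated molecules at B3LYP-D3(BJ)/def2-SVP in the gas phase on the chloro-bearing carbon at oxygen path, 8.6 kcal/mol, and that on the chloro-bearing carbon at carbon path, 8.8 kcal/mol, are about the same.

The products remain. The two rings hold the same atoms and the same kinds of bonds, and they differ in whether the chlorine or the methyl group stands on the carbon next to the ring oxygen. For the energy set free on closing the ring, the reaction energy in electronic energy between the separate, relaxed molecules of the two sides at ωB97M-V/def2-TZVP//B3LYP-D3(BJ)/def2-SVP in the gas phase on the chloro-bearing carbon at carbon path, -54.6 kcal/mol, is higher than that on the chloro-bearing carbon at oxygen path, -56.4 kcal/mol.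

Back at the saddle points, the verdict on the fork is that the chloro-bearing carbon at carbon path and the chloro-bearing carbon at oxygen path lie too close to name a winner.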